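Notes on one step, and on what "the barrier" of it means: `c1n[cH:7][n:2][n:9][cH:4]1.CS[C:3]#[CH:6]>>CS[c:3]1[cH:7]nc[cH:4][cH:6]1.[N:9]#[N:2]`.

The alkyne carries a methylthio group on C3 and a hydrogen on C6. The other partner is a triazine: six ring atoms, three of them nitrogen. C7 and C4 each bear one hydrogen. C7 has N2 on one side and the ring's unlabelled nitrogen on the other; C4 has N9 on one side and an unlabelled ring carbon on the other. N2 and N9 are bonded to each other. As drawn, C4-C6 and C7-C3 form, C4-N9 and N2-C7 break, and N2 and N9 leave as `N#N`. The methylthio group ends up on C3 of `CS[c:3]1[cH:6][cH:4]cn[cH:7]1`, next to C7, which keeps the unlabelled nitrogen as a neighbour.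

What is open here? Does anything stop on the way between the two ends? How high is the saddle point, and counted from what?

As drawn, from left to right, this step is a Diels-Alder reaction of a triazine or pyridazine with an alkyne in which dinitrogen leaves in the same kinetic step. From the saddle point the path followed at this level leads down to the aromatic ring and dinitrogen and passes the bicyclic adduct's geometry without stopping at a minimum.

Now the height. Unless something else is named, barriers are counted from the separated molecules and given in electronic energy, in the gas phase, at ωB97M-V/def2-TZVP//B3LYP-D3(BJ)/def2-SVP. This saddle point has a barrier of 22.1 kcal/mol at ωB97M-V/def2-TZVP//B3LYP-D3(BJ)/def2-SVP in the gas phase, in electronic energy, above the separated molecules.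

That zero is the two molecules apart from each other. The minimum at the reactant end of the path is the complex of the two, a starting point of its own. From that minimum the same saddle point has a barrier of 26.1 kcal/mol at ωB97M-V/def2-TZVP//B3LYP-D3(BJ)/def2-SVP in the gas phase, in electronic energy, above the complex of the two partners. How far apart do the two zeros lie at the level of the geometries? Counted from the complex of the two partners the barrier in electronic energy at B3LYP-D3(BJ)/def2-SVP in the gas phase is 5.4 kcal/mol higher than counted from the separated molecules. One caution: in a basis of this size each partner borrows the other's basis functions once the two are close, which lowers the complex and the transition state by a few kcal/mol against the separated molecules (basis-set superposition).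

What do other levels make of the same structures? Keeping the structures of the saddle point and of the minima on both sides as B3LYP-D3(BJ)/def2-SVP gave them, the barrier in electronic energy above the separated molecules in the gas phase is 18.5 kcal/mol at B3LYP-D3(BJ)/def2-SVP, 21.0 kcal/mol at B3LYP-D3(BJ)/def2-TZVP, 17.2 kcal/mol at PBE0-D3(BJ)/def2-TZVP and 22.1 kcal/mol at ωB97M-V/def2-TZVP. Now the shifts, one at a time. Staying with the same functional, going from B3LYP-D3(BJ)/def2-SVP to B3LYP-D3(BJ)/def2-TZVP//B3LYP-D3(BJ)/def2-SVP, in electronic energy in the gas phase, raises the barrier, counted from the separated molecules, by 2.5 kcal/mol. Changing the functional as well, going from B3LYP-D3(BJ)/def2-SVP to PBE0-D3(BJ)/def2-TZVP//B3LYP-D3(BJ)/def2-SVP, in electronic energy in the gas phase, lowers the barrier, counted from the separated molecules, by 1.3 kcal/mol.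

Where does the step lead? The path ends with a reaction energy of -97.3 kcal/mol at B3LYP-D3(BJ)/def2-SVP in the gas phase, in electronic energy, between the minima at the two ends of the path. It also ends with a reaction energy of -98.8 kcal/mol at ωB97M-V/def2-TZVP//B3LYP-D3(BJ)/def2-SVP in the gas phase, in electronic energy, between the minima at the two ends of the path.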